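The problem: the carbamic acid `CC(C)N(C)C(=O)O` splits into an alcohol and an isocyanate, `C[N:7]([C:2](=O)[OH:9])[CH:4](C)C>>C[CH:4](C)[OH:9].C[N:7]=[C:2]=O`. What follows is electronic energy at B3LYP-D3/TZVP in the gas phase wherever nothing else is named, with each barrier counted from the reactant as the data set optimised it on its own. The energies are the RGD1 data set's own, at B3LYP-D3/TZVP; the set assigned the saddle point to this reaction with a trained classifier and reports no path followed from it at a DFT level; bond orders and charges are ours, at B3LYP-D3(BJ)/def2-SVP on the data set's geometries. How high is the barrier, and which of the two bonds at the migrating carbon, C4-N7 or C4-O9, is further along at the transition state?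

The solution begins with the drawn structures. In the reactant, N7 carries a methyl group, the isopropyl carbon C4 and the carboxyl carbon C2; C2 in turn carries the hydroxyl oxygen O9. In the products, O9 keeps its hydrogen and is bonded to C4, giving `C[CH:4](C)[OH:9]`, while N7 and C2 remain joined in `C[N:7]=[C:2]=O`. Three bonds therefore change as drawn. C4-N7 breaks. C2-O9 breaks. C4-O9 forms. N7-C2, single in the reactant, rises to a double bond in the isocyanate. The four reacting atoms C2, O9, C4 and N7 close a ring of four atoms at the saddle point, so the isopropyl group is handed from nitrogen to oxygen within one molecule.

The question of height comes next. The forecaster reasoned that a four-centre arrangement could not align the orbitals well, so that the barrier should be high. It expected some relief from the secondary carbon C4, which it thought could carry partial positive charge between nitrogen and oxygen. The forecaster judged that the products would not lie strongly below the carbamic acid. For this step the calculation gives a barrier of 82.6 kcal/mol in electronic energy at B3LYP-D3/TZVP in the gas phase (above the reactant as the data set optimised it on its own). On that height, the blind forecast of 52.0 kcal/mol for the barrier in electronic energy at B3LYP-D3/TZVP in the gas phase (above the reactant as the data set optimised it on its own) came out 30.6 kcal/mol too low. The two sides of the equation are separated by a reaction energy of 23.5 kcal/mol in electronic energy at B3LYP-D3/TZVP in the gas phase (between the molecules of the two sides, each as the data set optimised it on its own). For the back reaction of alcohol and isocyanate the calculation gives a reverse barrier of 59.1 kcal/mol in electronic energy at B3LYP-D3/TZVP in the gas phase (above the separate products, each as the data set optimised it on its own).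

The geometry of the four-membered ring is the second question. The forecaster expected both breaking bonds to be clearly stretched at the saddle point. It reasoned that a bond from nitrogen to a cation-like carbon would loosen further, so it guessed C4-N7 to be somewhat longer than C2-O9. The calculated saddle point has C4-O9 at 2.16 Å and C4-N7 at 2.50 Å and C2-O9 at 1.47 Å at the transition state. For the bond to nitrogen, the forecast of 2.15 Å for C4-N7 came out 0.35 Å too short. For the bond between the carboxyl carbon and the hydroxyl oxygen, the forecast of 1.95 Å for C2-O9 came out 0.48 Å too long.

The last question is how far each bond has come, and this needs a definition: bond orders are Wiberg bond orders in the IAO basis and charges are IAO charges, at B3LYP-D3(BJ)/def2-SVP on the data set's geometries. The calculation finds C4-N7 with a bond order of 0.21 at the transition state and C4-O9 with a bond order of 0.28. Expressed as shares of the whole change, C4-N7 has made 78% of its change in bond order, and C4-O9 has made 29% of its change in bond order. For the two bonds at the migrating carbon, at the transition state, C4-O9 is less advanced than C4-N7. The other breaking bond is held against C4-N7 as well: the bond order of C4-N7 at the transition state, 0.21, is smaller than that of C2-O9, 0.80. The bond of the nascent isocyanate appears as N7-C2 with a bond order of 1.47 at the transition state. The charges in the ring are 0.19 e on C4, -0.47 e on N7 and -0.50 e on O9. Averaged over the ring, the three forming and breaking bonds have made 44% of their change in bond order on average.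

Answer: a barrier of 82.6 kcal/mol in electronic energy at B3LYP-D3/TZVP in the gas phase (above the reactant as the data set optimised it on its own); C4-N7 further along than C4-O9 at the transition state.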